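In `[CH2:4]=[S+:7][O-:9].CCOC(=O)[C:3]#[CH:5]>>CCOC(=O)[C:3]1=[CH:5][CH2:4][S:7][O:9]1` two bonds have to be made, C4-C5 and O9-C3, and none has to be broken. As drawn, from left to right, this step is a 1,3-dipolar cycloaddition of a sulfine (a thiocarbonyl oxide) to an alkyne. The left side holds two separate molecules. The first, `[CH2:4]=[S+:7][O-:9]`, is the sulfine: a methylene carbon, C4, stands double-bonded to S7, and S7 is bonded in turn to O9, with the formal positive charge on S7 and the formal negative charge on O9. The second, `[CH:5]#[C:3]C(=O)OCC`, is a terminal alkyne whose triple bond joins C3 and C5. C5 carries a single hydrogen, and C3 carries the carbonyl carbon of an ethyl ester group. The right side holds one neutral molecule, `CCOC(=O)[C:3]1=[CH:5][CH2:4][S:7][O:9]1`, with a five-membered ring made up of C3, C5, C4, S7 and O9. In this ring O9 is bonded to the ester-bearing carbon C3, and C4 to the hydrogen-bearing carbon C5. C4-S7 drops to a single bond, and the triple bond C5-C3 is a double bond in the ring. Neither S7 nor O9 bears a formal charge on this side. Each reaction energy is taken between the separate, relaxed molecules of the two sides; the comparison is of electronic energies in the gas phase; one set of geometries, optimised at B3LYP-D3(BJ)/def2-SVP, serves both levels. This step's reaction energy reads -69.2 kcal/mol at B3LYP-D3(BJ)/def2-SVP and -50.4 kcal/mol at B3LYP-D3(BJ)/def2-TZVP, a shift of +18.8 kcal/mol. In this class, with 679 steps counted, the same change of level shifts the reaction energy by +19.0 kcal/mol in the median, by +17.7 kcal/mol to +20.7 kcal/mol in eight of ten; this step is among those counted and lies inside that span. On a further step of the class, its reaction energy at B3LYP-D3(BJ)/def2-SVP plus 19.0 kcal/mol stands for the one at B3LYP-D3(BJ)/def2-TZVP, usually to within 1.7 kcal/mol (how far the span above reaches from its median); the margin is on the shift between the two levels alone, not on how accurate either level is. For this step the rule yields -69.2 kcal/mol plus 19.0 kcal/mol, that is -50.2 kcal/mol; the calculation at B3LYP-D3(BJ)/def2-TZVP has -50.4 kcal/mol; the difference, 0.2 kcal/mol, is inside the margin.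

How often such an estimate holds was counted on some computed cases of the class; for further cases it may hold less often.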